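`C/[CH:7]=[CH:10]/[CH2:6][O:13][c:4]1[cH:8][cH:11][c:5](C)[cH:3][cH:1]1`

C8-C7 has to form and O13-C6 has to break in `C/[CH:7]=[CH:10]/[CH2:6][O:13][c:4]1[cH:8][cH:11][c:5](C)[cH:3][cH:1]1>>C[C@@H:7]([CH:10]=[CH2:6])[C@@H:8]1[C:4](=[O:13])[CH:1]=[CH:3][C:5](C)=[CH:11]1`. Note to self: read the left side atom by atom. C7 is the alkene carbon that carries a methyl group, C10 is its alkene partner, and C10 is joined to the methylene carbon C6. C6 is bonded to the ether oxygen O13, and O13 to C4 of the benzene ring. C8 is one of the two ring carbons next to C4, C1 being the other. C5, opposite C4 in the ring, carries the second methyl group. Walk from C8 through C4, O13, C6 and C10 to C7: that makes six atoms in a row as drawn. The new bond joins the two ends of the row, and the bond that breaks is the one in its middle.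

Then the bookkeeping of the other bonds. On the chain side, C10-C7 drops to a single bond and C6-C10 rises to a double bond, so C7 ends up carrying a vinyl group. On the ring side, C4-O13 rises to a double bond and C8-C4 drops to a single bond, so O13 ends as the carbonyl oxygen of a ketone at C4. Around the ring, C8-C11, C4-C1 and C5-C3 each drop to a single bond, and C11-C5 and C3-C1 each rise to a double bond. C8 keeps its hydrogen, so it is a saturated ring carbon in the product, which is a cyclohexadienone. C7 and C8 are both stereocentres as drawn. The product is an isomer of the reactant. The transition state of this step is a chair, and its ring is made of the six atoms C8, C4, O13, C6, C10 and C7.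

How high is that saddle point? Energies are electronic, at B3LYP-D3(BJ)/def2-SVP; the barrier is counted from the minimum at the reactant end of the path; each number in a solvent rests on single points at the gas-phase geometries and is set against the gas phase; 0.5 kcal/mol or less counts as about the same. The calculation gives this step a barrier of 33.5 kcal/mol in the gas phase. With the conductor-like model, acetonitrile lowers the barrier by 2.1 kcal/mol; toluene lowers it by 1.1 kcal/mol. With SMD, acetonitrile lowers the barrier by 1.0 kcal/mol; toluene lowers it by 0.3 kcal/mol: the second counts as about the same as in the gas phase. Between the conductor-like model and SMD the barrier differs most for acetonitrile: by 1.1 kcal/mol, SMD's being the higher. The charges are IAO charges. The labelled atoms are the six ring carbons C1, C3, C4, C5, C8 and C11, the ether oxygen O13 and the three chain carbons C6, C10 and C7; at them C8-C7 forms, O13-C6 breaks, C4-O13, C6-C10, C11-C5 and C3-C1 each rise to a double bond, and C8-C4, C8-C11, C4-C1, C5-C3 and C10-C7 each drop to a single bond. Signs aside, the labelled atoms bear 0.23 e more charge at the transition state than at the reactant end of the path. Of every 100 steps computed alike whose labelled atoms bear over 0.10 e more charge, signs aside, at the transition state, acetonitrile in the conductor-like model lowers the barrier in 64, leaves it about the same in 20 and raises it in 16: this step is one of the 64 with the lower barrier; in SMD acetonitrile lowers this step's barrier.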